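Question: how does the ring closure between `CC[C:9]#[N+:8][O-:2]` and `[CH2:5]=[C:6](C)F` run along its path, where does the transition state lie, and how high is the barrier?

Two bonds have to be made, C9-C6 and O2-C5, and none of the bonds drawn in the reactants has to be broken outright. The labelled reaction is `CC[C:9]#[N+:8][O-:2].C[C:6](F)=[CH2:5]>>CC[C:9]1=[N:8][O:2][CH2:5][C@@:6]1(C)F`. In `CC[C:9]#[N+:8][O-:2]` the carbon C9 carries an ethyl group and is joined by a triple bond to N8, which bears a formal positive charge; N8 is joined in turn to O2, which bears a formal negative charge. In `C[C:6](F)=[CH2:5]` the carbon C6 carries a methyl group and a fluorine atom and is joined by a double bond to the methylene carbon C5. In the product `CC[C:9]1=[N:8][O:2][CH2:5][C@@:6]1(C)F` C9 is attached to C6 and O2 to C5. C9-N8 drops to a double bond. C6-C5 drops to a single bond. The three atoms C9, N8 and O2 of one partner and the two atoms C6 and C5 of the other close a ring of five atoms, and the formal charges on N8 and O2 are gone. C6 becomes a stereocentre with four different neighbours: fluorine, methyl, C5 and C9.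

Three things are open. How many stages does the path have? Where on it does the transition state lie? How high is the barrier?

On the number of stages, the path has a single stage. Two conventions are needed for what comes next. For the energies, unless something else is named, an energy here is an electronic energy at B3LYP-D3(BJ)/def2-SVP in the gas phase, and a barrier is counted from the complex of the two partners. For the bonds, the bond orders are of Wiberg's kind, in the IAO basis.

Now the path, taken from the reactant end. The things to look at are the two gaps that have to close, from C9 to C6 and from O2 to C5, and the energy that goes with them. In the calculation, at 24% of the stretch of the path in which the bonds change the electronic energy at B3LYP-D3(BJ)/def2-SVP in the gas phase is 19.9 kcal/mol above the complex of the two partners, with C9-C6 at 2.28 Å (bond order 0.19), O2-C5 at 2.37 Å (0.16).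

Where is the top of the path? According to the computed path, the transition state comes at 35% of the stretch of the path in which the bonds change, and judged by how far the bond changes have come, the transition state is early. How far along are the two new bonds changed to the middle of their range? For the carbon-carbon bond, C9-C6 is half changed at 46% of the stretch of the path in which the bonds change; for the carbon-oxygen bond, O2-C5 is half changed at 53% of that stretch.

How high is the top? The optimised saddle point stands for a barrier of 21.3 kcal/mol in electronic energy above the complex of the two partners at B3LYP-D3(BJ)/def2-SVP in the gas phase. A single-point energy on the same geometries gives a barrier of 24.1 kcal/mol in electronic energy above the complex of the two partners at ωB97M-V/def2-TZVP//B3LYP-D3(BJ)/def2-SVP in the gas phase.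

What remains is the product end, where the same two distances and the energy are to be read again in the closed ring: at 99% of the stretch of the path in which the bonds change the electronic energy at B3LYP-D3(BJ)/def2-SVP in the gas phase is 24.0 kcal/mol below the complex of the two partners, with C9-C6 at 1.57 Å (bond order 0.93), O2-C5 at 1.62 Å (0.86).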